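`O=C(C(F)(F)F)[C:5]#[N+:7][S-:8].COC[C:3]#[N:2]`

What sits on the atoms that have to react? In one reactant, C5 carries a trifluoroacetyl group and is joined by a triple bond to N7, which bears a formal positive charge and holds S8, with a formal negative charge, at the end of the chain. In the other reactant, C3 carries a methoxymethyl group and is joined by a triple bond to N2. The step as drawn is `O=C(C(F)(F)F)[C:5]#[N+:7][S-:8].COC[C:3]#[N:2]>>COC[c:3]1[s:8][n:7][c:5](C(=O)C(F)(F)F)[n:2]1`.

As drawn, from left to right, this step is a 1,3-dipolar cycloaddition of a nitrile sulfide to a nitrile.

Which new bonds must appear? C5-N2 forms and S8-C3 forms. The product holds a five-membered ring with a sulfur atom, two nitrogen atoms and two carbon atoms.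

That much stands in the drawing, and the open questions begin here. How high is the saddle point between these two ends? Above what is that height counted? Does the height stay put when the energies come from another method? And where does the step end?

Before any number can count, it has to be known what kind of energy it is, how it was obtained and from where it is counted. The level is ωB97M-V/def2-TZVP//B3LYP-D3(BJ)/def2-SVP in the gas phase and the energies are given in electronic energy, unless something else is named; a barrier is counted from the separated molecules.

On that convention the calculation arrives at a barrier in electronic energy above the separated molecules at ωB97M-V/def2-TZVP//B3LYP-D3(BJ)/def2-SVP in the gas phase that comes to 5.4 kcal/mol.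

Are the separated molecules the sole possible start, though? The two partners also form a complex, a minimum of its own at the reactant end of the path. For the same saddle point the calculation also holds a barrier in electronic energy above the complex of the two partners at ωB97M-V/def2-TZVP//B3LYP-D3(BJ)/def2-SVP in the gas phase that comes to 11.9 kcal/mol.

How far apart do the two zeros lie? Counted from the complex of the two partners the barrier in electronic energy at B3LYP-D3(BJ)/def2-SVP in the gas phase is 8.5 kcal/mol higher than counted from the separated molecules. The depth of the complex is no sharp number here: in a double-zeta basis close partners borrow each other's basis functions, and that lowers both the complex and the transition state by a few kcal/mol against the separated molecules.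

That leaves the method. Hold the structures still and exchange only the way the energies are obtained: what becomes of the height?

With the saddle point and the minima on both sides kept as optimised at B3LYP-D3(BJ)/def2-SVP, the barrier in electronic energy above the separated molecules in the gas phase comes to 2.0 kcal/mol at B3LYP-D3(BJ)/def2-SVP, 2.3 kcal/mol at B3LYP-D3(BJ)/6-31G(d), 7.1 kcal/mol at M06-2X/def2-TZVP, 7.9 kcal/mol at ωB97X-D/6-311+G(d,p) and 5.4 kcal/mol at ωB97M-V/def2-TZVP.

What does each exchange amount to, taken one at a time? Set against B3LYP-D3(BJ)/def2-SVP, B3LYP-D3(BJ)/6-31G(d)//B3LYP-D3(BJ)/def2-SVP moves the barrier, counted from the separated molecules, by 0.3 kcal/mol, which counts as about the same, both in electronic energy in the gas phase. Next, set against B3LYP-D3(BJ)/def2-SVP, M06-2X/def2-TZVP//B3LYP-D3(BJ)/def2-SVP raises the barrier, counted from the separated molecules, by 5.1 kcal/mol, both in electronic energy in the gas phase. And for the third, set against B3LYP-D3(BJ)/def2-SVP, ωB97X-D/6-311+G(d,p)//B3LYP-D3(BJ)/def2-SVP raises the barrier, counted from the separated molecules, by 5.9 kcal/mol, both in electronic energy in the gas phase.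

Where, then, does the step lead?

The step has a reaction energy of -56.8 kcal/mol in electronic energy between the minima at the two ends of the path at ωB97M-V/def2-TZVP//B3LYP-D3(BJ)/def2-SVP in the gas phase.

The path shows a reaction energy of -46.3 kcal/mol in electronic energy between the minima at the two ends of the path at B3LYP-D3(BJ)/def2-SVP in the gas phase.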